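`Brc1ccc([S@:1]([S:4][CH3:9])=[O:3])cc1>>[CH2:9]=[S:4].Brc1ccc([S:1][OH:3])cc1`

`Clc1ccccc1[S@:1]([S:4][CH3:9])=[O:3]>>[CH2:9]=[S:4].Clc1ccccc1[S:1][OH:3]`

Read from left to right, both reactions drawn here are of one class: each is a syn elimination of a thiosulfinate over five centres, giving a thiocarbonyl compound and a sulfenic acid.

The single change between the two structures lies in the aromatic ring on S1: the 4-bromophenyl member carries a bromine atom at the para position of that ring, and the 2-chlorophenyl member carries a chlorine atom at the ortho position. The rest of the drawing is common to both. Each reactant is a thiosulfinate in which S1 bears the ring, a double bond to O3 and a single bond to S4, while S4 bears the methyl carbon C9, one of whose hydrogens is named H9. In both reactions H9-C9 breaks, H9-O3 forms and S4-S1 breaks. C9-S4 rises to a double bond, and S1-O3 drops to a single bond. The reacting atoms are therefore S1, O3, S4, C9 and H9. In both members the halogen stands beyond the ring carbon bonded to S1, on a ring carbon of its own, and that places it on no reacting atom and on no atom next to one. The products of each reaction are thioformaldehyde, built from C9 and S4, and a sulfenic acid that retains the substituted ring of its member, with S1 bonded to O3 and O3 bonded to the former H9.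

A gap is called only where it is larger than 1.0 kcal/mol; the numbers compared are electronic energies in the gas phase; either member's barrier starts from the reactant at its lowest located minimum; both levels use one set of geometries, optimised at B3LYP-D3(BJ)/def2-SVP.

At B3LYP-D3(BJ)/def2-SVP, the 4-bromophenyl member has a barrier of 18.3 kcal/mol and the 2-chlorophenyl member one of 17.5 kcal/mol; the gap, 0.8 kcal/mol, is too close to call.

The barriers at B3LYP-D3(BJ)/def2-TZVP are 26.4 kcal/mol for the 4-bromophenyl member and 25.3 kcal/mol for the 2-chlorophenyl member; between the two lies a gap of 1.1 kcal/mol, the 2-chlorophenyl member being the lower.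

The change from B3LYP-D3(BJ)/def2-SVP to B3LYP-D3(BJ)/def2-TZVP moves the 4-bromophenyl member's barrier by +8.1 kcal/mol and the 2-chlorophenyl member's by +7.8 kcal/mol; taken as the 2-chlorophenyl member's barrier less the 4-bromophenyl member's, the gap is -0.8 kcal/mol at B3LYP-D3(BJ)/def2-SVP and -1.1 kcal/mol at B3LYP-D3(BJ)/def2-TZVP, a move of 0.3 kcal/mol.

Among 87 counted pairs that 71 reactions of the class form, by size, the median move is 7.9 kcal/mol for a barrier and 0.3 kcal/mol for a gap, and eight gaps of ten move by 0.8 kcal/mol or less; the order that is called at B3LYP-D3(BJ)/def2-SVP, in 39 pairs, stands at B3LYP-D3(BJ)/def2-TZVP in 34, is turned round in 1 and is too close to call in 4; the class's count takes in this pair too.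

With a further pair of the class in view, the gap at B3LYP-D3(BJ)/def2-TZVP is estimated as the gap at B3LYP-D3(BJ)/def2-SVP, plus or minus 0.8 kcal/mol in eight cases of ten; the barriers themselves move at least twice as far: 7.9 kcal/mol in the median against 0.3 kcal/mol; these numbers leave aside how near either level comes to the truth.

The gap of this pair moves by 0.3 kcal/mol, which lies within the 0.8 kcal/mol that covers eight cases of ten; at B3LYP-D3(BJ)/def2-SVP the two are too close to call; at B3LYP-D3(BJ)/def2-TZVP the 2-chlorophenyl member has the lower barrier.

How often such an estimate holds was counted on some computed cases of the class; for further cases it may hold less often.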